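`CC(C)[C:2]#[N+:5][O-:6].C1[CH:9]=[CH:8]1`

The ring in which the bonds change has five atoms: C2, N5 and O6 from one molecule, C8 and C9 from the other. The whole change, with labels on those atoms, is `CC(C)[C:2]#[N+:5][O-:6].C1[CH:9]=[CH:8]1>>CC(C)[C:2]1=[N:5][O:6][C@H:8]2C[C@@H:9]12`.

One molecule is isopropyl nitrile oxide, `CC(C)[C:2]#[N+:5][O-:6]`. C2 carries the isopropyl group and is triple-bonded to N5. N5 carries the formal positive charge and is bonded to O6, and O6 carries the formal negative charge and has N5 as its sole neighbour.

The other molecule is cyclopropene, `[CH:8]1=[CH:9]C1`, a three-membered ring of carbon with one double bond and one methylene group. The double bond joins C8 and C9. Each of these two carbons bears one hydrogen and is bonded to the methylene group. The isopropyl group on C2 is the one substituent on the five ring atoms.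

Two new bonds form at these atoms: C2-C9 forms between the carbon end of the nitrile oxide and one alkene carbon, and O6-C8 forms between its oxygen end and the other alkene carbon. C2-N5 drops from a triple to a double bond, and C9-C8 drops to a single bond.

The product is `CC(C)[C:2]1=[N:5][O:6][C@H:8]2C[C@@H:9]12`, an isoxazoline ring fused to a cyclopropane, with the formal charges gone. Its five-membered ring runs from C2 by way of N5, O6 and C8 to C9 and back to C2. The isopropyl group stays on C2, the ring carbon double-bonded to N5 and bonded to C9. The methylene group bridges C8 and C9, the two atoms that the rings share, and each of them keeps its hydrogen. O6 sits on C8. The drawn structure fixes the configuration at C8 and C9.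

54 reactions that we have computed ourselves make up a card of this reaction's class: each, as drawn, a 1,3-dipolar cycloaddition of a nitrile oxide to an alkene, each with a path that joins its two ends; all of them pair a nitrile oxide with a cyclopropene. A barrier counts from the separated molecules; all energies are electronic, at ωB97M-V/def2-TZVP//B3LYP-D3(BJ)/def2-SVP in the gas phase. The card's median barrier is 9.7 kcal/mol, and eight of ten of its barriers lie between 8.6 kcal/mol and 12.7 kcal/mol. How far such an estimate carries, the members show: left out in turn and given the median of the others, they are missed by 1.4 kcal/mol on the mean; for 70% of them the estimate lies within two kcal/mol. Left out in its turn, this reaction is given 9.7 kcal/mol. Computed for this reaction itself, the barrier is 9.1 kcal/mol. Among the card's barriers this one lies inside the span that holds eight of ten. The estimate came out 0.6 kcal/mol too high, a miss smaller than the card's mean error of 1.4 kcal/mol. At the saddle point, for C2-C9 the card's middle eight tenths run from 2.26 Å to 2.31 Å, the card's estimate is 2.28 Å, the calculated length 2.26 Å; for O6-C8 the card's middle eight tenths run from 2.35 Å to 2.52 Å, the card's estimate is 2.43 Å, the calculated length 2.42 Å. Judged by how far the bond changes have come, the transition state is early.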